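In the reaction `CCS[C@H]1C[C@H:7]2[CH:2]=[N:5][C@@H:3]1[N:4]=[N:1]2>>CCS[C@H]1C[CH:7]=[CH:2][N:5]=[CH:3]1.[N:1]#[N:4]`, the two bridgehead carbons of the reactant, C3 and C7, each carry one hydrogen; an ethylthio group stands on the carbon next to C3, and a methylene group links that carbon to C7.

The step drawn here, read from left to right, is a retro-Diels-Alder loss of dinitrogen from the bicyclic adduct of an azine and an alkene.

Three bridges join C3 and C7 in `CCS[C@H]1C[C@H:7]2[CH:2]=[N:5][C@@H:3]1[N:4]=[N:1]2`: N4 and N1, doubly bonded to each other; N5 and C2, likewise doubly bonded; and the saturated pair of carbons. C3 bears two nitrogens, N4 and N5, while C7 bears one nitrogen, N1, along with C2. Two bonds break, C7-N1 and N4-C3, and no new bond joins atoms that stand apart in the reactant. The two nitrogens N1 and N4 leave as dinitrogen, `[N:1]#[N:4]`, in which N1-N4 rises to a triple bond. The other product, `CCS[C@@H]1[CH:3]=[N:5][CH:2]=[CH:7]C1`, is a six-membered ring with one nitrogen. Within it, C7-C2 rises to a double bond, C3-N5 rises to a double bond, and N5-C2 drops to a single bond.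

All energies are electronic energies in the gas phase; a reaction energy is the difference between the separate, relaxed molecules of the two sides; the two levels differ in how the energy is computed, not in the structures: the geometries are those of B3LYP-D3(BJ)/def2-SVP. This step's reaction energy is -38.0 kcal/mol at M06-2X/def2-TZVP and -35.7 kcal/mol at ωB97M-V/def2-TZVP: a shift of +2.3 kcal/mol. Among the 538 steps counted for this class, shifts run from +1.8 kcal/mol to +2.5 kcal/mol in eight cases of ten, with a median of +2.1 kcal/mol; among those counted, this step lies inside that span. For a further step in this class, the estimate of the reaction energy at ωB97M-V/def2-TZVP is the value at M06-2X/def2-TZVP plus 2.1 kcal/mol, give or take 0.4 kcal/mol, as far as that span reaches from the median; that margin is on the change of level alone. This step by the rule: -38.0 kcal/mol plus 2.1 kcal/mol comes to -35.9 kcal/mol; at ωB97M-V/def2-TZVP the calculation gives -35.7 kcal/mol; the difference, 0.2 kcal/mol, is inside the margin.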